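`FC(F)(F)O[C:7]([CH2:5][O:8][CH:2]=[CH2:6])=[CH2:1]`

Six atoms make up the ring in which the bonds change here: C1, C7, C5, O8, C2 and C6, in that order, with C6 meeting C1 to close the circuit. The starting material is `C=COCC(=C)OC(F)(F)F`, or, labelled on its reacting atoms, `FC(F)(F)O[C:7]([CH2:5][O:8][CH:2]=[CH2:6])=[CH2:1]`. It is an open-chain ether, and it has no ring as drawn. O8 carries two carbon groups. On one side sits a vinyl group: C2 is the carbon on oxygen and bears one hydrogen, and C6 is the methylene end. On the other side sits the methylene carbon C5, which is bonded to C7, and C7 carries the double bond to another methylene end, C1. The one substituent on these six atoms stands on C7: a trifluoromethoxy group, attached through its oxygen. C1, C5, C6 and C2 carry hydrogens and nothing else.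

The reaction joins the two methylene ends, and a new bond C6-C1 forms. In the same step the carbon-oxygen bond O8-C5 breaks. Around the ring, C2-O8 rises to a double bond, C5-C7 rises to a double bond, C6-C2 drops to a single bond and C7-C1 drops to a single bond.

The product is `C=C(CCC=O)OC(F)(F)F`, labelled `FC(F)(F)O[C:7](=[CH2:5])[CH2:1][CH2:6][CH:2]=[O:8]`. It is again an open chain. C2 with O8 is an aldehyde group at one end, so the ether oxygen of the starting material is the aldehyde oxygen of the product. C6 and C1 are the two methylene carbons of the chain that links C2 to C7. The trifluoromethoxy group stays on C7, through the same oxygen, and C5 is the methylene end of the product.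

This reaction's class has a card, which rests on 54 reactions of our own computing; each is, as drawn, a Claisen-type [3,3]-sigmatropic rearrangement of an allyl vinyl or allyl aryl ether, sulfide or amine, and has a path that joins its two ends; all of them are computed here along the path that passes through a boat-shaped saddle point, and start from a 5-substituted allyl vinyl ether. Energies are electronic energies at ωB97M-V/def2-TZVP//B3LYP-D3(BJ)/def2-SVP in the gas phase; a barrier counts from the minimum at the reactant end of the path. On the card the middle eight tenths of the barriers run from 33.5 kcal/mol to 37.6 kcal/mol, around a median of 35.9 kcal/mol. With each member left out in turn, the median of the others misses its barrier by 1.3 kcal/mol on the mean and comes within two kcal/mol for 83% of them. This reaction's own estimate, made without it, is 35.8 kcal/mol. Computed for this reaction itself, the barrier is 36.2 kcal/mol. Against the card's middle eight tenths this barrier lies inside the span. The estimate is 0.4 kcal/mol too low; this miss is smaller than the card's mean error, 1.3 kcal/mol. At the saddle point, for C6-C1 eight of ten of the card's reactions have 2.31 Å to 2.43 Å, the card estimates 2.38 Å, and the calculation gives 2.36 Å; for O8-C5 eight of ten of the card's reactions have 1.87 Å to 1.97 Å, the card estimates 1.94 Å, and the calculation gives 1.91 Å. Judged by how far the bond changes have come, the transition state is central.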